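Student: What happens when these two molecules meet in `CC(C)[C:8]#[N+:7][O-:2].CC[C:6](C)=[S:4]>>CC[C@:6]1(C)[O:2][N:7]=[C:8](C(C)C)[S:4]1`, and how hard is it?

Tutor: How far have the two new bonds come by the transition state, and how high is the climb to reach it? Let's begin with the drawing and work forward from there. The step drawn here, read from left to right, is a 1,3-dipolar cycloaddition of a nitrile oxide to a thiocarbonyl group. Partner A is `CC(C)[C:8]#[N+:7][O-:2]`, which bears O2, N7 and C8, and partner B is `CC[C:6](C)=[S:4]`, which bears S4 and C6.

Look at partner A. C8 carries an isopropyl group and is triply bonded to N7. N7 bears a formal plus charge and is joined to O2, which bears a formal minus charge. In partner B, C6 carries a methyl group and an ethyl group and is doubly bonded to S4. On the right of the arrow, C8 is joined to S4 and O2 is joined to C6, so a ring of five atoms closes: C6, O2, N7, C8 and S4. Two bonds form, C8-S4 and O2-C6. S4-C6 drops to a single bond, and C8-N7 drops to a double bond. That leaves several questions open. How long are the new bonds at the saddle point? How far has each one come? Which partner gives electrons? What does it cost to bend each molecule into shape?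

Take the lengths now. The optimised saddle point has C8-S4 at 2.50 Å and O2-C6 at 2.26 Å at the transition state. Compare a C8-S4 distance of 1.78 Å at the product end of the path and an O2-C6 distance of 1.44 Å.

To turn lengths into progress, we need a measure. Bond orders are Wiberg bond orders in the IAO basis and charges are IAO charges, at B3LYP-D3(BJ)/def2-SVP. With that measure, C8-S4 stands at 24% of its change in bond order at the transition state, and O2-C6 stands at 25% of its change in bond order. O2-C6 and C8-S4 are about equally far along at the transition state. The bonds already in place carry a bond order of 2.19 for C8-N7 at the transition state, a bond order of 1.57 for S4-C6 and a bond order of 1.37 for N7-O2. Where does that put this point between the two ends? This is an early transition state, and the path has a single stage.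

Now the electrons. Partner A has given up 0.05 e of charge at the transition state, and partner B has taken up 0.05 e of charge at the transition state. The frontier orbitals speak to the same question: the gap from the HOMO of partner B to the LUMO of partner A at B3LYP-D3(BJ)/def2-SVP, 6.4 eV, is larger than the gap from the HOMO of partner A to the LUMO of partner B at B3LYP-D3(BJ)/def2-SVP, 4.9 eV.

Next comes the cost of bending, and with it the energies. Unless something else is named, an energy here is an electronic energy at PBE0-D3(BJ)/def2-TZVP on geometries from B3LYP-D3(BJ)/def2-SVP in the gas phase and a barrier is counted from the complex of the two partners. In the calculation, the electronic distortion energy of partner B at B3LYP-D3(BJ)/def2-SVP in the gas phase, 3.3 kcal/mol, is smaller than that of partner A, 13.0 kcal/mol. Against that cost stands an electronic interaction energy of -18.6 kcal/mol between the two distorted partners at the transition state at B3LYP-D3(BJ)/def2-SVP in the gas phase.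

So how high is the climb? The calculation gives a barrier of 8.2 kcal/mol in electronic energy above the complex of the two partners at PBE0-D3(BJ)/def2-TZVP//B3LYP-D3(BJ)/def2-SVP in the gas phase. And where does the step end? Once the ring is closed, the calculation arrives at a -39.4 kcal/mol reaction energy in electronic energy between the minima at the two ends of the path at PBE0-D3(BJ)/def2-TZVP//B3LYP-D3(BJ)/def2-SVP in the gas phase.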